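The question is how high the barrier of the step `C/[C:2]([CH3:6])=[CH:9]/[CH:5]=[N:7]/c1ccc(C(F)(F)F)cc1>>C[C:2](=[CH2:6])/[CH:9]=[CH:5]\[NH:7]c1ccc(C(F)(F)F)cc1` is, and how the quoted number depends on what is counted.

The H6-N7 bond forms and the H6-C6 bond breaks. Between them, C6-C2 rises to a double bond and C9-C5 rises to a double bond, while C2-C9 drops to a single bond and C5-N7 drops to a single bond. The step drawn here, read from left to right, is a [1,5] sigmatropic shift of hydrogen from a methyl group, cis to the imine carbon and facing the lone pair of nitrogen, to the nitrogen of a 1-azadiene, giving a dienamine.

Three questions are open. How high does the saddle point stand above the reactant? What becomes of that height when the kind of energy changes? What becomes of it when the level or the medium changes?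

Barriers are counted from the reactant at its lowest located minimum; unless something else is named they are given in electronic energy, in the gas phase, at ωB97M-V/def2-TZVP//B3LYP-D3(BJ)/def2-SVP. On that footing the calculation assigns the step a barrier of 29.0 kcal/mol in electronic energy above the reactant at its lowest located minimum at ωB97M-V/def2-TZVP//B3LYP-D3(BJ)/def2-SVP in the gas phase.

Now the kinds of energy, one by one. With zero-point energy included, the step has a barrier of 26.1 kcal/mol in electronic energy with zero-point energy above the reactant at its lowest located minimum at ωB97M-V/def2-TZVP//B3LYP-D3(BJ)/def2-SVP in the gas phase. Enthalpy places it at a barrier of 25.6 kcal/mol in enthalpy above the reactant at its lowest located minimum at ωB97M-V/def2-TZVP//B3LYP-D3(BJ)/def2-SVP in the gas phase. The free energy of activation is the difference in Gibbs free energy between the saddle point and the reactant, the quantity that enters the rate constant of transition state theory. The harmonic treatment yields a barrier of 26.7 kcal/mol in free energy (harmonic, 1 atm) above the reactant at its lowest located minimum at ωB97M-V/def2-TZVP//B3LYP-D3(BJ)/def2-SVP in the gas phase. A change of standard state yields a barrier of 26.7 kcal/mol in free energy (harmonic, 1 M) above the reactant at its lowest located minimum at ωB97M-V/def2-TZVP//B3LYP-D3(BJ)/def2-SVP in the gas phase. Treating the low modes after Grimme brings a barrier of 26.6 kcal/mol in free energy (low modes after Grimme, 1 atm) above the reactant at its lowest located minimum at ωB97M-V/def2-TZVP//B3LYP-D3(BJ)/def2-SVP in the gas phase. That treatment, taken to the other standard state, brings a barrier of 26.6 kcal/mol in free energy (low modes after Grimme, 1 M) above the reactant at its lowest located minimum at ωB97M-V/def2-TZVP//B3LYP-D3(BJ)/def2-SVP in the gas phase. Read as a shift, going from electronic energy to free energy (harmonic, 1 atm) at B3LYP-D3(BJ)/def2-SVP in the gas phase lowers the barrier, counted from the reactant at its lowest located minimum, by 2.3 kcal/mol.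

What happens when the geometries stay and the level changes? The barrier in electronic energy above the reactant at its lowest located minimum in the gas phase, always with the saddle point and the minima on both sides as optimised at B3LYP-D3(BJ)/def2-SVP, comes to 25.0 kcal/mol at B3LYP-D3(BJ)/def2-SVP, 30.4 kcal/mol at M06-2X/6-31G(d), 24.3 kcal/mol at PBE0-D3(BJ)/def2-TZVP, 26.4 kcal/mol at ωB97X-D/def2-SVP and 29.0 kcal/mol at ωB97M-V/def2-TZVP. Each level can also be set against the one that supplied the geometries. In electronic energy in the gas phase, the change from B3LYP-D3(BJ)/def2-SVP to M06-2X/6-31G(d)//B3LYP-D3(BJ)/def2-SVP raises the barrier, counted from the reactant at its lowest located minimum, by 5.4 kcal/mol. In electronic energy in the gas phase, the change from B3LYP-D3(BJ)/def2-SVP to PBE0-D3(BJ)/def2-TZVP//B3LYP-D3(BJ)/def2-SVP moves the barrier, counted from the reactant at its lowest located minimum, by 0.7 kcal/mol, which counts as about the same. In electronic energy in the gas phase, the change from B3LYP-D3(BJ)/def2-SVP to ωB97X-D/def2-SVP//B3LYP-D3(BJ)/def2-SVP raises the barrier, counted from the reactant at its lowest located minimum, by 1.4 kcal/mol.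

Last comes the surrounding medium, treated as a continuum. Going from the gas phase to a conductor-like polarizable continuum model of acetonitrile at B3LYP-D3(BJ)/def2-SVP, in electronic energy, moves the barrier, counted from the reactant at its lowest located minimum, by 0.3 kcal/mol, which counts as about the same. Likewise, going from the gas phase to the SMD (solvation model based on density) continuum model of acetonitrile at B3LYP-D3(BJ)/def2-SVP, in electronic energy, moves the barrier, counted from the reactant at its lowest located minimum, by 0.3 kcal/mol, which counts as about the same. Going from the gas phase to a conductor-like polarizable continuum model of toluene at B3LYP-D3(BJ)/def2-SVP, in electronic energy, moves the barrier, counted from the reactant at its lowest located minimum, by 0.1 kcal/mol, which counts as about the same. Likewise, going from the gas phase to the SMD (solvation model based on density) continuum model of toluene at B3LYP-D3(BJ)/def2-SVP, in electronic energy, moves the barrier, counted from the reactant at its lowest located minimum, by 0.2 kcal/mol, which counts as about the same.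

Where does the step lead? The geometry's own level gives a reaction energy of 1.2 kcal/mol in electronic energy between the minima at the two ends of the path at B3LYP-D3(BJ)/def2-SVP in the gas phase. The step has a reaction energy of 2.0 kcal/mol in electronic energy between the minima at the two ends of the path at ωB97M-V/def2-TZVP//B3LYP-D3(BJ)/def2-SVP in the gas phase.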